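`CC(=O)OC[C@:5]12[CH:3]=[CH:10][C@H:8]([CH2:6][CH2:2]1)[C:4](C#N)=[C:1]2C#N`

How much does the barrier for losing the two-carbon bridge from this bicyclic compound depend on the level of theory?

Let us begin with the bonds. Two have to break, C5-C2 and C8-C6, and nothing new has to be made between atoms that were apart. C6-C2 rises to a double bond in the departing alkene. Written out with its labels, the reaction is `CC(=O)OC[C@:5]12[CH:3]=[CH:10][C@H:8]([CH2:6][CH2:2]1)[C:4](C#N)=[C:1]2C#N>>CC(=O)OC[c:5]1[cH:3][cH:10][cH:8][c:4](C#N)[c:1]1C#N.[CH2:6]=[CH2:2]`.

Read the left side slowly. C5 carries the ester side chain, and C1 and C4 each carry a cyano group. The atoms C2 and C6 form a bridge from C5 to C8, and C3 and C10 form a second bridge between the same two atoms. The six atoms C5, C3, C10, C8, C4 and C1 make up a ring that stays whole. On the right side it is the arene ring with the ester side chain and both cyano groups, and beside it stands the alkene made of C6 and C2.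

As drawn, from left to right, this step is a retro-Diels-Alder loss of an alkene from a bicyclooctadiene to an arene.

The saddle point and the minima on both sides were optimised at B3LYP-D3(BJ)/def2-SVP, the geometry's own level, and every other level here is a single point on those geometries. What does each of those levels do to the barrier? How high is the barrier at each one? And what energy separates the two sides?

One convention comes before any number: the level is B3LYP-D3(BJ)/def2-SVP in the gas phase and the energies are given in electronic energy, unless something else is named; a barrier is counted from the reactant at its lowest located minimum.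

Take the shifts level by level. To start with, going from B3LYP-D3(BJ)/def2-SVP to M06-2X/def2-TZVP//B3LYP-D3(BJ)/def2-SVP, in electronic energy in the gas phase, raises the barrier, counted from the reactant at its lowest located minimum, by 3.4 kcal/mol. Turning to the next level, going from B3LYP-D3(BJ)/def2-SVP to PBE0-D3(BJ)/def2-SVP//B3LYP-D3(BJ)/def2-SVP, in electronic energy in the gas phase, raises the barrier, counted from the reactant at its lowest located minimum, by 6.3 kcal/mol. A further single point brings us to this: going from B3LYP-D3(BJ)/def2-SVP to ωB97M-V/def2-TZVP//B3LYP-D3(BJ)/def2-SVP, in electronic energy in the gas phase, raises the barrier, counted from the reactant at its lowest located minimum, by 6.6 kcal/mol. The remaining two levels share one name and differ in basis set. For the first of them, going from B3LYP-D3(BJ)/def2-SVP to ωB97X-D/def2-SVP//B3LYP-D3(BJ)/def2-SVP, in electronic energy in the gas phase, raises the barrier, counted from the reactant at its lowest located minimum, by 9.1 kcal/mol. For the second, going from B3LYP-D3(BJ)/def2-SVP to ωB97X-D/def2-TZVP//B3LYP-D3(BJ)/def2-SVP, in electronic energy in the gas phase, raises the barrier, counted from the reactant at its lowest located minimum, by 6.5 kcal/mol.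

Now for the barriers themselves, in the same order, with the geometry's own level at the head: on the geometries optimised at B3LYP-D3(BJ)/def2-SVP, the saddle point's and those of the minima on both sides, the barrier in electronic energy above the reactant at its lowest located minimum in the gas phase comes to 30.4 kcal/mol at B3LYP-D3(BJ)/def2-SVP, 33.8 kcal/mol at M06-2X/def2-TZVP, 36.7 kcal/mol at PBE0-D3(BJ)/def2-SVP, 37.0 kcal/mol at ωB97M-V/def2-TZVP, 39.5 kcal/mol at ωB97X-D/def2-SVP and 36.9 kcal/mol at ωB97X-D/def2-TZVP.

That leaves the two ends of the path, each side relaxed on its own. The calculation has a reaction energy in electronic energy between the separate, relaxed molecules of the two sides at B3LYP-D3(BJ)/def2-SVP in the gas phase that comes to 3.1 kcal/mol. Next stands a reaction energy in electronic energy between the separate, relaxed molecules of the two sides at M06-2X/def2-TZVP//B3LYP-D3(BJ)/def2-SVP in the gas phase that comes to 2.8 kcal/mol, and beside it a reaction energy in electronic energy between the separate, relaxed molecules of the two sides at PBE0-D3(BJ)/def2-SVP//B3LYP-D3(BJ)/def2-SVP in the gas phase that comes to 13.4 kcal/mol. Then come a reaction energy in electronic energy between the separate, relaxed molecules of the two sides at ωB97M-V/def2-TZVP//B3LYP-D3(BJ)/def2-SVP in the gas phase that comes to 5.9 kcal/mol and a reaction energy in electronic energy between the separate, relaxed molecules of the two sides at ωB97X-D/def2-SVP//B3LYP-D3(BJ)/def2-SVP in the gas phase that comes to 10.0 kcal/mol. The final entry is a reaction energy in electronic energy between the separate, relaxed molecules of the two sides at ωB97X-D/def2-TZVP//B3LYP-D3(BJ)/def2-SVP in the gas phase that comes to 3.7 kcal/mol.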